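Two bonds have to break in `C[C:2]1=[C:1](c2cccc(Cl)c2)[CH2:5][C:8](=O)[O:7][CH2:9]1>>C[C:2]([C:1](c1cccc(Cl)c1)=[CH2:5])=[CH2:9].O=[C:8]=[O:7]`: C5-C8 and C9-O7. No new bond forms between atoms that were apart. A careful reader starts with the reactant: its ring has six atoms, C1, C2, C9, O7, C8 and C5, with a double bond between C1 and C2, the chlorophenyl group on C1, a methyl group on C2 and the carbonyl oxygen on C8. Losing those two ring bonds splits the ring into two molecules. C5-C1 rises to a double bond. C2-C9 rises to a double bond. C1-C2 drops to a single bond. O7-C8 rises to a double bond, and C8 leaves as part of carbon dioxide. As drawn, from left to right, this step is a retro-hetero-Diels-Alder loss of carbon dioxide from a 3,6-dihydro-2-pyranone to a diene.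

What is any number for this step worth? The first thing to ask is where the geometry comes from. The saddle point and the minima on both sides were optimised at B3LYP-D3(BJ)/def2-SVP; ωB97M-V/def2-TZVP and ωB97X-D/def2-TZVP are single points on those geometries. How high is the barrier at each of these levels, and what does each change of level do to the figure? And what energy separates the two sides of the reaction? Barriers are counted from the reactant at its lowest located minimum; unless something else is named they are given in electronic energy, in the gas phase, at B3LYP-D3(BJ)/def2-SVP.

What does leaving the geometry's own level do? In electronic energy in the gas phase, the change from B3LYP-D3(BJ)/def2-SVP to ωB97M-V/def2-TZVP//B3LYP-D3(BJ)/def2-SVP raises the barrier, counted from the reactant at its lowest located minimum, by 6.1 kcal/mol. And the other single point? In electronic energy in the gas phase, the change from B3LYP-D3(BJ)/def2-SVP to ωB97X-D/def2-TZVP//B3LYP-D3(BJ)/def2-SVP raises the barrier, counted from the reactant at its lowest located minimum, by 5.3 kcal/mol. With those shifts in hand, the barriers themselves can be read, each with its level attached. The barrier in electronic energy above the reactant at its lowest located minimum in the gas phase, always with the saddle point and the minima on both sides as optimised at B3LYP-D3(BJ)/def2-SVP, comes to 38.3 kcal/mol at B3LYP-D3(BJ)/def2-SVP, 44.4 kcal/mol at ωB97M-V/def2-TZVP and 43.7 kcal/mol at ωB97X-D/def2-TZVP.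

One question remains open: what lies between the two ends of the path, once the products stand apart? Between `CC1=C(c2cccc(Cl)c2)CC(=O)OC1` on one side and `C=C(C)C(=C)c1cccc(Cl)c1` with `O=C=O` on the other, the calculation gives a 4.3 kcal/mol reaction energy in electronic energy between the separate, relaxed molecules of the two sides at B3LYP-D3(BJ)/def2-SVP in the gas phase. The next single point brings a 2.8 kcal/mol reaction energy in electronic energy between the separate, relaxed molecules of the two sides at ωB97M-V/def2-TZVP//B3LYP-D3(BJ)/def2-SVP in the gas phase. The remaining one brings a 1.6 kcal/mol reaction energy in electronic energy between the separate, relaxed molecules of the two sides at ωB97X-D/def2-TZVP//B3LYP-D3(BJ)/def2-SVP in the gas phase.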